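`C[CH:9]=[N+:7]=[N-:5].C[C:3](C(=O)C(F)(F)F)=[CH2:2]`

Exam question: for the reaction drawn below, follow the path from the reactant end to the product end and say where the transition state lies and how high it stands.

Two bonds have to be made, C9-C3 and N5-C2, and none is drawn as breaking. C9-N7 drops to a single bond, and C3-C2 drops to a single bond. N7-N5 is drawn double on both sides. The reaction as drawn is `C[CH:9]=[N+:7]=[N-:5].C[C:3](C(=O)C(F)(F)F)=[CH2:2]>>C[C@@H:9]1[N:7]=[N:5][CH2:2][C@:3]1(C)C(=O)C(F)(F)F`. The step drawn here, read from left to right, is a 1,3-dipolar cycloaddition of a diazo compound to an alkene.

In the diazo compound `C[CH:9]=[N+:7]=[N-:5]`, C9 bears a methyl group and a hydrogen and is double-bonded to N7. N7 carries the formal positive charge, and the terminal N5 carries the formal negative charge. In the alkene `C[C:3](C(=O)C(F)(F)F)=[CH2:2]`, C2 is a methylene end, double-bonded to C3. C3 bears a methyl group and a carbonyl group, and the carbon of that carbonyl group bears a trifluoromethyl group.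

The new bonds join C9 to C3 and N5 to C2, so the chain C9, N7, N5, C2, C3 closes on itself: `C[C@@H:9]1[N:7]=[N:5][CH2:2][C@:3]1(C)C(=O)C(F)(F)F` holds a ring of five atoms. In that ring, C9 keeps its methyl group and its hydrogen, C3 is bonded to C9, C2, a methyl group and the carbonyl group, and N7 and N5 carry no formal charge.

The setting, unless another is named: electronic energy, B3LYP-D3(BJ)/def2-SVP, the gas phase, with a barrier measured from the complex of the two partners. Bond orders are Wiberg bond orders in the IAO basis.

Where does the transition state lie? The transition state is reached at 45% of the stretch of the path in which the bonds change. How high does it stand, and how long are C9-C3 and N5-C2 there? The point at 45% of the stretch of the path in which the bonds change has an electronic energy at B3LYP-D3(BJ)/def2-SVP in the gas phase of 13.6 kcal/mol above the complex of the two partners, with 2.34 Å for C9-C3 (bond order 0.29), 2.04 Å for N5-C2 (0.44). The climb comes out as a barrier of 13.6 kcal/mol above the complex of the two partners, in electronic energy at B3LYP-D3(BJ)/def2-SVP in the gas phase, and beside it stands a barrier of 14.9 kcal/mol above the complex of the two partners, in electronic energy at ωB97M-V/def2-TZVP//B3LYP-D3(BJ)/def2-SVP in the gas phase.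

In the calculated transition state the reacting atoms form a ring of five atoms, and the carbonyl group on C3 is s-trans: its oxygen stands on the side of its bond to C3 away from the double bond C3-C2.

Is this transition state early or late? Early or late is judged here by the bond orders: on average the two forming bonds have come 37% of their way at the transition state (early under 40%, late over 60%), which makes it early; the place on the way, in per cent of the stretch, is a second measure. The path runs in one stage.

The atoms to look at next are C9, C3, N5 and C2, on the product side of the transition state. The point at 77% of the stretch of the path in which the bonds change has an electronic energy at B3LYP-D3(BJ)/def2-SVP in the gas phase of 0.7 kcal/mol above the complex of the two partners, with 2.01 Å for C9-C3 (bond order 0.64), 1.67 Å for N5-C2 (0.84). The point at 77% of that stretch is not the path's end: its energy stands 21.6 kcal/mol above the minimum at the product end of the path. The step has a -20.9 kcal/mol reaction energy between the minima at the two ends of the path, in electronic energy at B3LYP-D3(BJ)/def2-SVP in the gas phase. On the same geometries the more reliable ωB97M-V/def2-TZVP gives this step a reaction energy of -29.7 kcal/mol.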